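Here is the step on the board: `FC(F)(F)[C:9]([CH:3]=[CH2:7])=[CH2:8].C/[CH:1]=[CH:2]/C=O>>C[C@@H:1]1[CH2:7][CH:3]=[C:9](C(F)(F)F)[CH2:8][C@H:2]1C=O`. Start with the bonds you have to make: C7-C1 and C8-C2 form, so two new bonds join the two molecules. Now the bonds that change in the drawing. C1-C2 drops to a single bond, C7-C3 drops to a single bond, C9-C8 drops to a single bond, and C3-C9 rises to a double bond. Read the groups off as well: C9 carries the trifluoromethyl group, C1 a methyl group and C2 the formyl group. C7 joins C1 and C8 joins C2, so a six-membered ring closes. The step drawn here, read from left to right, is a Diels-Alder reaction. In the calculation the transition state is exo, with the formyl group s-cis to the C1-C2 double bond, and its reacting atoms form a ring of six atoms.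

Does this saddle point have one barrier? How high is it, and what do you have to state beside the number? Let us fix the terms: unless the sentence names something else, read every energy as electronic energy at ωB97M-V/def2-TZVP on geometries from B3LYP-D3(BJ)/def2-SVP in the gas phase and every barrier as measured from the separated molecules. The saddle point then carries a barrier of 17.3 kcal/mol in electronic energy above the separated molecules at ωB97M-V/def2-TZVP//B3LYP-D3(BJ)/def2-SVP in the gas phase.

Now the starting point of the count. You can start from the separated molecules or from the complex that the two partners form, and that minimum is a starting point of its own. Start from the complex and you get a barrier of 20.5 kcal/mol in electronic energy above the complex of the two partners at ωB97M-V/def2-TZVP//B3LYP-D3(BJ)/def2-SVP in the gas phase. How far apart do the two zeros lie on the geometries' own method? Counted from the complex of the two partners the barrier in electronic energy at B3LYP-D3(BJ)/def2-SVP in the gas phase is 5.6 kcal/mol higher than counted from the separated molecules. Keep basis-set superposition in mind: with a double-zeta basis, partners that sit close use each other's basis functions, so the complex and the saddle point both come out a few kcal/mol too low relative to the separated molecules.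

Next, the level of theory. Leave the atoms where they are and swap the method. Keeping the structures of the saddle point and of the minima on both sides as B3LYP-D3(BJ)/def2-SVP gave them, the barrier in electronic energy above the separated molecules in the gas phase is 9.9 kcal/mol at B3LYP-D3(BJ)/def2-SVP, 20.1 kcal/mol at B3LYP/6-31G(d), 9.5 kcal/mol at B3LYP-D3(BJ)/6-31G(d), 18.1 kcal/mol at ωB97X-D/def2-TZVP and 17.3 kcal/mol at ωB97M-V/def2-TZVP. Now compare each value with the one from the geometries' own method. In electronic energy in the gas phase, the change from B3LYP-D3(BJ)/def2-SVP to B3LYP/6-31G(d)//B3LYP-D3(BJ)/def2-SVP raises the barrier, counted from the separated molecules, by 10.2 kcal/mol. In electronic energy in the gas phase, the change from B3LYP-D3(BJ)/def2-SVP to ωB97X-D/def2-TZVP//B3LYP-D3(BJ)/def2-SVP raises the barrier, counted from the separated molecules, by 8.2 kcal/mol. In electronic energy in the gas phase, the change from B3LYP-D3(BJ)/def2-SVP to B3LYP-D3(BJ)/6-31G(d)//B3LYP-D3(BJ)/def2-SVP moves the barrier, counted from the separated molecules, by 0.4 kcal/mol: the two values count as about the same.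

Lastly, what does a surrounding medium do to the count? Going from the gas phase to a conductor-like polarizable continuum model of acetonitrile at B3LYP-D3(BJ)/def2-SVP, in electronic energy, raises the barrier, counted from the separated molecules, by 1.6 kcal/mol. Going from the gas phase to the SMD (solvation model based on density) continuum model of acetonitrile at B3LYP-D3(BJ)/def2-SVP, in electronic energy, raises the barrier, counted from the separated molecules, by 1.2 kcal/mol. Going from the gas phase to a conductor-like polarizable continuum model of toluene at B3LYP-D3(BJ)/def2-SVP, in electronic energy, moves the barrier, counted from the separated molecules, by 0.8 kcal/mol: the two values count as about the same. Going from the gas phase to the SMD (solvation model based on density) continuum model of toluene at B3LYP-D3(BJ)/def2-SVP, in electronic energy, moves the barrier, counted from the separated molecules, by 1.0 kcal/mol: the two values count as about the same.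

Where does the step lead? The calculation finds a -39.5 kcal/mol reaction energy in electronic energy between the minima at the two ends of the path at B3LYP-D3(BJ)/def2-SVP in the gas phase. The step has a -42.8 kcal/mol reaction energy in electronic energy between the minima at the two ends of the path at ωB97M-V/def2-TZVP//B3LYP-D3(BJ)/def2-SVP in the gas phase.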